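`N#Cc1ccc([C:5]([CH2:1][CH2:4][CH:2]=[CH2:6])=[CH2:8])cc1`

At the saddle point the reacting atoms form a ring of six, a chair, and going round it they are C1, C4, C2, C6, C8 and C5. The step as drawn is `N#Cc1ccc([C:5]([CH2:1][CH2:4][CH:2]=[CH2:6])=[CH2:8])cc1>>N#Cc1ccc([C:5](=[CH2:1])[CH2:8][CH2:6][CH:2]=[CH2:4])cc1`. Read the left side atom by atom: C5 carries the benzene ring with the cyano group, stands double-bonded to C8 and single-bonded to C1; C1 is joined to C4, C4 to C2, and C2 stands double-bonded to C6. On the right side C5 is double-bonded to C1 and single-bonded to C8, C8 is joined to C6, and C2 is double-bonded to C4. So C6-C8 forms and C4-C1 breaks. C2-C4 rises to a double bond, and C1-C5 rises to a double bond. C6-C2 drops to a single bond, and C5-C8 drops to a single bond. The step drawn here, read from left to right, is a Cope rearrangement. The molecules on the two sides of this step are the same, though atoms have changed places: the step is degenerate.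

Now the energy questions. How high is this saddle point above the reactant, and how far does that number differ from one level to another? The saddle point and the minima on both sides were optimised at B3LYP-D3(BJ)/def2-SVP in gas phase, and every other level is a single point on those geometries. Here the level is B3LYP-D3(BJ)/def2-SVP in the gas phase, energies are told in electronic energy and a barrier is measured from the reactant at its lowest located minimum, save where something else is named.

Shifts come ahead of the barriers, one level at a time. Begin with the level that carries the same name in front. Going from B3LYP-D3(BJ)/def2-SVP to B3LYP/6-31G(d)//B3LYP-D3(BJ)/def2-SVP, in electronic energy in the gas phase, moves the barrier, counted from the reactant at its lowest located minimum, by 0.5 kcal/mol: the two values count as about the same. The next one changes the name in front and keeps the basis set. Going from B3LYP-D3(BJ)/def2-SVP to PBE0-D3(BJ)/def2-SVP//B3LYP-D3(BJ)/def2-SVP, in electronic energy in the gas phase, lowers the barrier, counted from the reactant at its lowest located minimum, by 2.5 kcal/mol. Then comes another name with another basis set. Going from B3LYP-D3(BJ)/def2-SVP to ωB97M-V/def2-TZVP//B3LYP-D3(BJ)/def2-SVP, in electronic energy in the gas phase, raises the barrier, counted from the reactant at its lowest located minimum, by 7.2 kcal/mol. The remaining one has the basis set of the geometry's level under another name. Going from B3LYP-D3(BJ)/def2-SVP to ωB97X-D/def2-SVP//B3LYP-D3(BJ)/def2-SVP, in electronic energy in the gas phase, raises the barrier, counted from the reactant at its lowest located minimum, by 4.3 kcal/mol.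

Now the barriers themselves. Level after level on the same structures (the saddle point and the minima on both sides, from B3LYP-D3(BJ)/def2-SVP), the barrier in electronic energy above the reactant at its lowest located minimum in the gas phase reads 29.0 kcal/mol at B3LYP-D3(BJ)/def2-SVP, 29.5 kcal/mol at B3LYP/6-31G(d), 26.5 kcal/mol at PBE0-D3(BJ)/def2-SVP, 36.2 kcal/mol at ωB97M-V/def2-TZVP and 33.3 kcal/mol at ωB97X-D/def2-SVP.

What do the two ends of the step come to at each level? The calculation has a reaction energy that comes to 0.0 kcal/mol between the reactant and the product, each at its lowest located minimum, in electronic energy at B3LYP-D3(BJ)/def2-SVP in the gas phase. The single points add a reaction energy that comes to 0.0 kcal/mol between the reactant and the product, each at its lowest located minimum, in electronic energy at B3LYP/6-31G(d)//B3LYP-D3(BJ)/def2-SVP in the gas phase, and a reaction energy that comes to 0.0 kcal/mol between the reactant and the product, each at its lowest located minimum, in electronic energy at PBE0-D3(BJ)/def2-SVP//B3LYP-D3(BJ)/def2-SVP in the gas phase. Beside these stand a reaction energy that comes to 0.0 kcal/mol between the reactant and the product, each at its lowest located minimum, in electronic energy at ωB97M-V/def2-TZVP//B3LYP-D3(BJ)/def2-SVP in the gas phase, and a reaction energy that comes to 0.0 kcal/mol between the reactant and the product, each at its lowest located minimum, in electronic energy at ωB97X-D/def2-SVP//B3LYP-D3(BJ)/def2-SVP in the gas phase.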